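`COC(=O)[N-:3][N+:1](C)=[CH2:9].C[Se][CH:6]=[CH2:2]`

Where do C9-C6 and N3-C2 have to be made, and which bonds give way to them? Read the drawing with me: `COC(=O)[N-:3][N+:1](C)=[CH2:9].C[Se][CH:6]=[CH2:2]>>COC(=O)[N:3]1[N:1](C)[CH2:9][C@@H:6]([Se]C)[CH2:2]1`. As drawn, from left to right, this step is a 1,3-dipolar cycloaddition of an azomethine imine to an alkene. Take the left-hand molecule first, `[CH2:9]=[N+:1](C)[N-:3]C(=O)OC`. Its two nitrogens are bonded to each other. N1 carries a methyl group and a formal positive charge, and it is double-bonded to the methylene carbon C9. N3 carries a formal negative charge and a methoxycarbonyl group. And the partner? It is `[CH2:2]=[CH:6][Se]C`, in which a selenium atom bears a methyl group and a vinyl group. C6 is the vinyl carbon attached to selenium, with one hydrogen on it, and C2 is the methylene end of its double bond. Now look at the right-hand side, `COC(=O)[N:3]1[CH2:2][C@H:6]([Se]C)[CH2:9][N:1]1C`. You find C9-C6 and N3-C2 there as new bonds. C9-N1 drops to a single bond, and C6-C2 drops to a single bond. Does any pair of atoms come apart? None does. The product is a five-membered ring of two nitrogens and three carbons, and it has no formal charges. C6 now bears the methylseleno group as a stereocentre, drawn with one defined configuration. A reaction energy is the difference between the separate, relaxed molecules of the two sides; electronic energies in the gas phase are used throughout; the two levels differ in how the energy is computed, not in the structures: the geometries are those of B3LYP-D3(BJ)/def2-SVP. This step's reaction energy reads -41.2 kcal/mol at B3LYP/def2-SVP and -48.3 kcal/mol at B3LYP-D3(BJ)/def2-SVP, a shift of -7.1 kcal/mol. In this class, with 238 steps counted, the median shift is -8.8 kcal/mol and eight of ten fall between -10.7 kcal/mol and -7.3 kcal/mol; among those counted, this step lies over that span. On a further step of the class, take 8.8 kcal/mol off its reaction energy at B3LYP/def2-SVP to estimate the one at B3LYP-D3(BJ)/def2-SVP, with a margin of 1.9 kcal/mol, as far as that span reaches from the median; it is the shift's spread that the margin measures: how near either level comes to the true value is another matter. This step by the rule: -41.2 kcal/mol less 8.8 kcal/mol comes to -50.0 kcal/mol, against -48.3 kcal/mol at B3LYP-D3(BJ)/def2-SVP; the difference, 1.7 kcal/mol, is inside the margin; since the margin is the span's longer side, a step beyond the end nearer the median can still lie inside it.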